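Step to work through: `N#Cc1ccc([C:8]#[N+:3][CH2-:1])cc1.FC(F)(F)[C:7]#[N:2]>>N#Cc1ccc([C:8]2=[N:3][CH2:1][N:2]=[C:7]2C(F)(F)F)cc1`.

Groups on the reacting atoms, as drawn. C8 carries an aryl ring with a cyano group para to it, and that cyano group takes no part in the drawn bond changes. C8 is joined to N3, which has the formal positive charge, and N3 is joined to C1, a methylene end with the formal negative charge. In the other molecule, C7 bears the trifluoromethyl group and is triple-bonded to N2.

The step drawn here, read from left to right, is a 1,3-dipolar cycloaddition of a nitrile ylide to a cyano group.

Partner A is `[CH2-:1][N+:3]#[C:8]c1ccc(C#N)cc1`, which bears C1, N3 and C8, and partner B is `[N:2]#[C:7]C(F)(F)F`, which bears N2 and C7.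

Two bonds have to form: C8-C7 and C1-N2. The product, `N#Cc1ccc([C:8]2=[N:3][CH2:1][N:2]=[C:7]2C(F)(F)F)cc1`, holds a new five-membered ring. C7-N2 and C8-N3 are drawn triple on the left and double on the right, while C1-N3 is drawn single on both sides.

Open questions. Is there an intermediate between the two ends? How long are the forming bonds at the transition state, and how far has each come? Which partner gives electrons to which? What does it cost to bend each partner into shape? How high is the barrier, and where does the step end?

Start with the shape of the path: the path runs in one stage. The optimised structure of the saddle point has 2.25 Å for C8-C7 and 2.53 Å for C1-N2 at the transition state. For comparison, the finished ring has a C8-C7 distance of 1.50 Å at the product end of the path and a C1-N2 distance of 1.45 Å.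

For progress I need bond orders, and charges are IAO charges and bond orders are Wiberg bond orders in the IAO basis, at B3LYP-D3(BJ)/def2-SVP. The bond order of C1-N2 at the transition state, 0.16, is smaller than that of C8-C7, 0.26. C8-C7 has covered 22% of the way to its product bond order at the transition state, and C1-N2 has covered 14% of the way to its product bond order. The two forming bonds have made 18% of their change in bond order on average. The transition state is early. Two of the bonds already present stand at a bond order of 2.63 for C7-N2 at the transition state and a bond order of 1.59 for C1-N3.

Now the direction of electron flow. The frontier orbitals come in as a pair of gaps: the gap from the HOMO of partner B to the LUMO of partner A at B3LYP-D3(BJ)/def2-SVP, 8.4 eV, is larger than the gap from the HOMO of partner A to the LUMO of partner B at B3LYP-D3(BJ)/def2-SVP, 5.0 eV. Partner A has given up 0.22 e of charge at the transition state, and partner B has taken up 0.22 e of charge at the transition state.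

Next come the energies, and the level is ωB97M-V/def2-TZVP//B3LYP-D3(BJ)/def2-SVP in the gas phase, the energies are given in electronic energy and a barrier is counted from the complex of the two partners, unless something else is named. On the cost of bending, the electronic distortion energy of partner A at B3LYP-D3(BJ)/def2-SVP in the gas phase, 7.5 kcal/mol, and that of partner B, 7.6 kcal/mol, are about the same. Once bent, the two partners meet with an electronic interaction energy of -20.1 kcal/mol between the two distorted partners at the transition state at B3LYP-D3(BJ)/def2-SVP in the gas phase.

So, the height of the step: the calculation gives a 3.9 kcal/mol barrier in electronic energy above the complex of the two partners at ωB97M-V/def2-TZVP//B3LYP-D3(BJ)/def2-SVP in the gas phase.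

Last entry for these notes, the end of the step: a reaction energy that comes to -68.0 kcal/mol in electronic energy between the minima at the two ends of the path at ωB97M-V/def2-TZVP//B3LYP-D3(BJ)/def2-SVP in the gas phase.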